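`C=C[C:6]#[N+:5][O-:1].O=C/[CH:2]=[CH:8]/C(F)(F)F`

Look at the bonds before anything else. C6-C8 forms and O1-C2 forms; those are the two new bonds of this step. Where do these atoms sit? In `C=C[C:6]#[N+:5][O-:1]` the oxygen O1 carries the formal negative charge, N5 the positive one, and C6 is the carbon triply bonded to N5, with a vinyl group on its other side. In `O=C/[CH:2]=[CH:8]/C(F)(F)F` the atoms C2 and C8 are the two ends of the carbon-carbon double bond; C2 bears the aldehyde group and C8 the trifluoromethyl group. So O1 goes to the carbon next to the aldehyde, and C6 goes to the carbon with the trifluoromethyl group.

What else has to give? C6-N5 drops to a double bond, and C8-C2 drops to a single bond. You can read both changes straight off the product, `C=C[C:6]1=[N:5][O:1][C@@H:2](C=O)[C@@H:8]1C(F)(F)F`. At the saddle point the reacting atoms O1, C2, C8, C6 and N5 form a ring of five atoms, and the aldehyde's carbonyl group is s-cis to the reacting C8-C2 double bond. The whole step is `C=C[C:6]#[N+:5][O-:1].O=C/[CH:2]=[CH:8]/C(F)(F)F>>C=C[C:6]1=[N:5][O:1][C@@H:2](C=O)[C@@H:8]1C(F)(F)F`.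

The saddle point and the minima on both sides of it were optimised at B3LYP-D3(BJ)/def2-SVP in the gas phase; every other level you are about to meet is a single point on those geometries. Now you can put the questions. How high is the barrier at the geometry's own level? What do the other two levels give for it? And what do they give for the reaction energy?

A convention comes before any energy: what follows is electronic energy at B3LYP-D3(BJ)/def2-SVP in the gas phase wherever nothing else is named, with each barrier counted from the separated molecules.

Take the barriers in one go: on the geometries optimised at B3LYP-D3(BJ)/def2-SVP, the saddle point's and those of the minima on both sides, the barrier in electronic energy above the separated molecules in the gas phase comes to 4.3 kcal/mol at B3LYP-D3(BJ)/def2-SVP, 10.7 kcal/mol at M06-2X/6-311+G(d,p) and 13.3 kcal/mol at M06-2X/def2-TZVP.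

Next you turn to the reaction energies, in the same order of levels. At the geometry's own level the calculation finds a reaction energy in electronic energy between the separate, relaxed molecules of the two sides at B3LYP-D3(BJ)/def2-SVP in the gas phase that comes to -40.4 kcal/mol. The first single point yields a reaction energy in electronic energy between the separate, relaxed molecules of the two sides at M06-2X/6-311+G(d,p)//B3LYP-D3(BJ)/def2-SVP in the gas phase that comes to -45.4 kcal/mol. The second single point has a reaction energy in electronic energy between the separate, relaxed molecules of the two sides at M06-2X/def2-TZVP//B3LYP-D3(BJ)/def2-SVP in the gas phase that comes to -42.6 kcal/mol.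

How far does each barrier stand from that of the geometry's own level? For the first of the two, going from B3LYP-D3(BJ)/def2-SVP to M06-2X/6-311+G(d,p)//B3LYP-D3(BJ)/def2-SVP, in electronic energy in the gas phase, raises the barrier, counted from the separated molecules, by 6.4 kcal/mol. For the second, going from B3LYP-D3(BJ)/def2-SVP to M06-2X/def2-TZVP//B3LYP-D3(BJ)/def2-SVP, in electronic energy in the gas phase, raises the barrier, counted from the separated molecules, by 9.0 kcal/mol.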